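I start with the drawing: `Fc1cccc([C:1]([CH2:9][CH2:6][CH:8]=[CH2:7])=[CH2:2])c1>>Fc1cccc([C:1](=[CH2:9])[CH2:2][CH2:7][CH:8]=[CH2:6])c1`. C1 bears the fluorophenyl ring, with the fluorine meta to the point of attachment. C1 is doubly bonded to the methylene C2 and singly bonded to C9. The chain runs on through C6 to C8 and ends in the methylene C7.

Now the bonds. C7-C2 forms. C6-C9 breaks. C9-C1 rises to a double bond and C8-C6 rises to a double bond. C1-C2 drops to a single bond and C7-C8 drops to a single bond. The six reacting atoms form a ring at the transition state, and its shape is a boat.

I write out both sides. Reactant `C=CCCC(=C)c1cccc(F)c1`, product `C=CCCC(=C)c1cccc(F)c1`. Same string.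

The forecaster reasoned that the ring-bearing carbon would end up in an equivalent position of the new diene. It expected the two sides to be the same compound, so that the reaction energy should vanish. For the climb, the forecaster reasoned that the boat shape should cost extra against a chair. It thought the aryl ring on C1 would delocalise partial radical character there and give some of that back. The meta fluorine was expected to change hardly anything.

Now I need energies, and a convention for them: unless something else is named, an energy here is an electronic energy at ωB97M-V/def2-TZVP on geometries from B3LYP-D3(BJ)/def2-SVP in the gas phase, and a barrier is counted from the reactant at its lowest located minimum. The saddle point stands at a 44.1 kcal/mol barrier in electronic energy above the reactant at its lowest located minimum at ωB97M-V/def2-TZVP//B3LYP-D3(BJ)/def2-SVP in the gas phase. The blind forecast of 39.0 kcal/mol for the barrier in electronic energy above the reactant at its lowest located minimum at ωB97M-V/def2-TZVP//B3LYP-D3(BJ)/def2-SVP in the gas phase came out 5.1 kcal/mol too low. On the balance of the two sides, the blind forecast of 0.0 kcal/mol for the reaction energy in electronic energy between the separate, relaxed molecules of the two sides at ωB97M-V/def2-TZVP//B3LYP-D3(BJ)/def2-SVP in the gas phase came out exactly right, which counts as a hit.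

Next I change the kind of energy. With the vibrations at rest counted in, going from electronic energy to electronic energy with zero-point energy at B3LYP-D3(BJ)/def2-SVP in the gas phase lowers the barrier, counted from the reactant at its lowest located minimum, by 1.1 kcal/mol. Going from electronic energy to enthalpy at B3LYP-D3(BJ)/def2-SVP in the gas phase lowers the barrier, counted from the reactant at its lowest located minimum, by 1.7 kcal/mol. The free energy of activation is the free energy of the saddle point minus that of the reactant, thermal and entropic terms included. In harmonic form I get a 44.6 kcal/mol barrier in free energy (harmonic, 1 atm) above the reactant at its lowest located minimum at ωB97M-V/def2-TZVP//B3LYP-D3(BJ)/def2-SVP in the gas phase. Treating the soft vibrations differently, I get a 44.0 kcal/mol barrier in free energy (low modes after Grimme, 1 atm) above the reactant at its lowest located minimum at ωB97M-V/def2-TZVP//B3LYP-D3(BJ)/def2-SVP in the gas phase. Switching the standard state leaves a 44.0 kcal/mol barrier in free energy (low modes after Grimme, 1 M) above the reactant at its lowest located minimum at ωB97M-V/def2-TZVP//B3LYP-D3(BJ)/def2-SVP in the gas phase.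

Then the method, geometries frozen: with the saddle point and the minima on both sides kept as optimised at B3LYP-D3(BJ)/def2-SVP, the barrier in electronic energy above the reactant at its lowest located minimum in the gas phase comes to 37.8 kcal/mol at B3LYP-D3(BJ)/def2-SVP, 37.2 kcal/mol at B3LYP-D3(BJ)/def2-TZVP, 44.5 kcal/mol at ωB97X-D/6-311+G(d,p) and 44.1 kcal/mol at ωB97M-V/def2-TZVP. For the first change of method, set against B3LYP-D3(BJ)/def2-SVP, B3LYP-D3(BJ)/def2-TZVP//B3LYP-D3(BJ)/def2-SVP moves the barrier, counted from the reactant at its lowest located minimum, by 0.5 kcal/mol, which counts as about the same, both in electronic energy in the gas phase. For the second, set against B3LYP-D3(BJ)/def2-SVP, ωB97X-D/6-311+G(d,p)//B3LYP-D3(BJ)/def2-SVP raises the barrier, counted from the reactant at its lowest located minimum, by 6.7 kcal/mol, both in electronic energy in the gas phase.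

The surroundings remain. For the polar medium, going from the gas phase to the SMD (solvation model based on density) continuum model of acetonitrile at B3LYP-D3(BJ)/def2-SVP, in electronic energy, moves the barrier, counted from the reactant at its lowest located minimum, by 0.5 kcal/mol, which counts as about the same. For the other medium, going from the gas phase to the SMD (solvation model based on density) continuum model of toluene at B3LYP-D3(BJ)/def2-SVP, in electronic energy, moves the barrier, counted from the reactant at its lowest located minimum, by 0.2 kcal/mol, which counts as about the same.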